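The groups at the reacting atoms can be read straight off the drawn step: `c1ccc(O[C:7]#[C:2][CH2:9][O:5][CH:6]=[CH2:1])cc1>>c1ccc(O[C:7]([CH2:1][CH:6]=[O:5])=[C:2]=[CH2:9])cc1`. A phenoxy group sits on C7, one carbon of the alkyne, and its oxygen links C7 to a phenyl ring. The other alkyne carbon, C2, bears no hydrogen and is bonded to the methylene carbon C9. C9 is bonded in turn to the ether oxygen O5. O5 carries a vinyl group: C6 is the inner vinyl carbon, with one hydrogen, and C1 is the methylene end, with two hydrogens. The reactant is thus an alkyne and a vinyl ether in one molecule, joined through C9. On the product side, C7 still carries the phenoxy group, and it now also carries C1, which is a methylene group attached to the aldehyde carbon C6. C9 is now the methylene end of the allene.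

As drawn, from left to right, this step is a propargyl Claisen-type [3,3]-sigmatropic rearrangement to an allene.

Now follow the chain of atoms from C1 through C6, O5, C9 and C2 to C7. Its two ends, C1 and C7, have four atoms between them in the reactant, and these two ends are joined in this step: C1-C7 forms as the one new bond. Near the middle of the chain, O5-C9 breaks, and this is the one bond lost. The other four bonds of the chain stay in place and change their order as drawn. C6-O5 rises to a double bond, which gives the aldehyde with O5 as its oxygen. C1-C6 drops to a single bond, so the vinyl group is gone. C9-C2 rises to a double bond. C2-C7 goes from a triple bond to a double bond, so C2 ends up as the middle carbon of the allene, bonded to C7 and C9 alone. At the saddle point, the six reacting atoms C1, C6, O5, C9, C2 and C7 form a ring. The phenoxy group on C7 and the hydrogens on C1, C6 and C9 stay where they are throughout the step.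

A bond's progress is the share made of its change in Wiberg bond order from end to end of the path; the energies, electronic, in the gas phase, at B3LYP-D3(BJ)/def2-SVP, count from the minimum at the reactant end of the path. 25.6 kcal/mol is the barrier, -24.5 kcal/mol the reaction energy. The saddle point has C1-C7 at 2.06 Å (bond order 0.40) and O5-C9 at 1.67 Å (bond order 0.63). The 120 steps of its class, computed alike, have a median of 38% for how far the two forming and breaking bonds have come at the saddle point, and eight of ten lie between 32% and 41%; here it is 37% on the mean: this step lies inside that span. These steps split at their median reaction energy, -24.9 kcal/mol: the more downhill half has its saddle points at a median of 37%, the other half at 40%: in this class the bonds have come less far at the saddle points of the more downhill steps; this step is of the less downhill half. Beside two other classes computed alike, from the most downhill on, each with its median reaction energy and the median of how far the bonds have come at its saddle points: a 1,3-dipolar cycloaddition of an azimine to an alkyne, 158 steps: -51.5 kcal/mol, 30%; this step's class, 120 steps: -24.9 kcal/mol, 38%; a [2+2] cycloreversion of a beta-lactam to an alkene and an isocyanate, 34 steps: +13.8 kcal/mol, 66%. A next step of this step's class has 6 points to allow for around the class's median: eight of ten or more of its steps keep within that; less far the more downhill that next step is.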